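Student: How far does the barrier of this step shift between two kinds of calculation, and what can I allow for on a next step of its kind?

Tutor: Let us start with the drawing, `CC[N+:4](=[CH2:9])[O-:6].CO[C:1]#[CH:8]>>CC[N:4]1[CH2:9][CH:8]=[C:1](OC)[O:6]1`. As drawn, from left to right, this step is a 1,3-dipolar cycloaddition of a nitrone to an alkyne.

Look at what sits on the reacting atoms. The left-hand molecule, `[CH2:9]=[N+:4]([O-:6])CC`, has a nitrogen, N4, that carries an ethyl group, a double bond to the methylene carbon C9 and a single bond to the oxygen O6. N4 bears a formal positive charge and O6 a formal negative one. C9 has two hydrogens beside its bond to N4, and O6 has N4 as its only neighbour. In the partner, `[CH:8]#[C:1]OC`, a triple bond joins C1 and C8. C1 bears a methoxy group through that group's oxygen, and C8 bears one hydrogen. The two ends of the triple bond differ, then: one has the methoxy group, the other a hydrogen. The two ends of the unit C9, N4, O6 differ as well: one is a carbon, the other an oxygen.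

Now pair the ends as the labels do. The methylene carbon C9 meets the hydrogen-bearing carbon C8, and the new bond C9-C8 forms. The oxygen O6 meets the methoxy-bearing carbon C1, and the new bond O6-C1 forms. C9-N4 drops to a single bond. C8-C1 drops from a triple to a double bond. The ethyl group and the methoxy group keep all their own bonds, and no atom leaves. In the product, `CC[N:4]1[CH2:9][CH:8]=[C:1](OC)[O:6]1`, the two new bonds close a ring of five atoms, with no formal charge on N4 or O6, the methoxy group on the ring carbon C1 beside O6, and the ring's one double bond between C1 and C8.

Gas phase, electronic energies, barriers from the separated molecules; the geometries come from B3LYP-D3(BJ)/def2-SVP. This step's barrier reads 12.3 kcal/mol at B3LYP/def2-SVP and 5.9 kcal/mol at B3LYP-D3(BJ)/def2-SVP, a move by -6.4 kcal/mol. Its class, 194 steps computed alike, has a median of -7.7 kcal/mol for that change, with eight of ten from -9.1 kcal/mol to -6.1 kcal/mol: this step lies inside that span. A next step of this class computed alike: its barrier at B3LYP/def2-SVP plus the class's median, give or take 1.6 kcal/mol, is what to expect at B3LYP-D3(BJ)/def2-SVP: it held in eight of ten or more of these steps. For this step the sum is 4.6 kcal/mol and the barrier at B3LYP-D3(BJ)/def2-SVP 5.9 kcal/mol: 1.3 kcal/mol apart, within the allowance.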